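What is really on this ring before anything moves? The step as drawn is `C[Si](C)(C)O[C@H:7]1[CH2:2][CH2:6][C:3]1=O>>C[Si](C)(C)O[CH:7]=[CH2:2].O=[C:3]=[CH2:6]`. The ring has four atoms: C7, C2, C6 and C3. C3 is the carbonyl carbon, C7 next to it bears the silyloxy group through oxygen, and C2 and C6 are plain methylene carbons. Which bonds have to go? C6-C2 breaks and C7-C3 breaks, two opposite bonds of the ring. Then C6-C3 rises to a double bond in the ketene, and C2-C7 rises to a double bond in the alkene that keeps the silyloxy group.

The step drawn here, read from left to right, is a [2+2] cycloreversion of a cyclobutanone to a ketene and an alkene.

What can be argued about the energy from the structures alone? The forecaster reasoned that the oxygen lone pair of the silyloxy group should stabilise the electron deficiency developing at C7 as C7-C3 opens. It expected the carbonyl oxygen to accommodate what develops at C3. That polar path was expected to lower the barrier relative to the unsubstituted ring. The forecaster thought that opening the ring and conjugating oxygen with the new double bond should pay back energy. It argued that two sigma bonds traded for pi bonds and a high-energy ketene would cost more, so the reaction should be clearly uphill. The barrier was expected to sit above that reaction energy because reorganisation would still be required despite the donation from oxygen.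

A sceptic now asks what the energies are counted against. The level is ωB97M-V/def2-TZVP//B3LYP-D3(BJ)/def2-SVP in the gas phase and the energies are given in electronic energy, unless something else is named; a barrier is counted from the reactant at its lowest located minimum.

How high, then, is the saddle point? The calculation finds a barrier of 57.9 kcal/mol in electronic energy above the reactant at its lowest located minimum at ωB97M-V/def2-TZVP//B3LYP-D3(BJ)/def2-SVP in the gas phase. The blind forecast of 47.0 kcal/mol for the barrier in electronic energy above the reactant at its lowest located minimum at ωB97M-V/def2-TZVP//B3LYP-D3(BJ)/def2-SVP in the gas phase was 10.9 kcal/mol too low.

What does the far side of the step cost? The ketene and the alkene come with a reaction energy of 23.9 kcal/mol in electronic energy between the separate, relaxed molecules of the two sides at ωB97M-V/def2-TZVP//B3LYP-D3(BJ)/def2-SVP in the gas phase. Turning to the end point of the step, the blind forecast of 23.0 kcal/mol for the reaction energy in electronic energy between the separate, relaxed molecules of the two sides at ωB97M-V/def2-TZVP//B3LYP-D3(BJ)/def2-SVP in the gas phase was 0.9 kcal/mol too low, which counts as a hit.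

Is the bare electronic figure the one to trust for a molecule that vibrates? Vibration comes in with a barrier of 55.6 kcal/mol in electronic energy with zero-point energy above the reactant at its lowest located minimum at ωB97M-V/def2-TZVP//B3LYP-D3(BJ)/def2-SVP in the gas phase. Enthalpy is the next candidate, and here the saddle point has a barrier of 55.7 kcal/mol in enthalpy above the reactant at its lowest located minimum at ωB97M-V/def2-TZVP//B3LYP-D3(BJ)/def2-SVP in the gas phase.

In the harmonic treatment the calculation has a barrier of 56.0 kcal/mol in free energy (harmonic, 1 atm) above the reactant at its lowest located minimum at ωB97M-V/def2-TZVP//B3LYP-D3(BJ)/def2-SVP in the gas phase. The free energy of activation is the free energy of the saddle point minus that of the reactant, and it is the quantity on which a rate constant depends. Do the low modes need a closer look? Handled after Grimme, they bring a barrier of 55.8 kcal/mol in free energy (low modes after Grimme, 1 atm) above the reactant at its lowest located minimum at ωB97M-V/def2-TZVP//B3LYP-D3(BJ)/def2-SVP in the gas phase. Does the standard state matter? The other choice gives a barrier of 55.8 kcal/mol in free energy (low modes after Grimme, 1 M) above the reactant at its lowest located minimum at ωB97M-V/def2-TZVP//B3LYP-D3(BJ)/def2-SVP in the gas phase.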